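You ask which way round these two molecules join, and how high the barrier is each way.

Let us begin with what is drawn. The molecule `C=C[C:2]#[N+:1][O-:8]` has the chain C2, N1, O8. C2 carries a vinyl group, N1 bears the formal positive charge and O8 bears the formal negative charge. The molecule `CC(=O)O[CH:3]=[C:9](C)C` has a double bond between C3 and C9. C3 carries one hydrogen and the acetoxy group, attached through its oxygen, and C9 carries two methyl groups. So the two ends of the chain, C2 and O8, can meet the two ends of the double bond in two ways.

The methyl-bearing carbon at oxygen path forms C2-C3 and O8-C9: `C=C[C:2]#[N+:1][O-:8].CC(=O)O[CH:3]=[C:9](C)C>>C=C[C:2]1=[N:1][O:8][C:9](C)(C)[C@H:3]1OC(C)=O`. The methyl-bearing carbon at carbon path forms C2-C9 and O8-C3: `C=C[C:2]#[N+:1][O-:8].CC(=O)O[CH:3]=[C:9](C)C>>C=C[C:2]1=[N:1][O:8][C@@H:3](OC(C)=O)[C:9]1(C)C`. Both close a five-membered ring, and in both C3-C9 drops to a single bond and N1-C2 drops from a triple to a double bond.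

Try reading the fork yourself before looking at any energy, as a forecaster did with the structures alone. The forecaster reasoned that the acetoxy group on C3 would push electron density toward C9. It reasoned that this push would steer C2 toward C9. The forecaster thought that the ester oxygen would be only a moderate donor. The forecaster reasoned that the alkene carbon bonding to C2 would have the larger say in the barrier. It expected that a new carbon-carbon bond at C9 would be hampered by the two methyl groups and by the vinyl group on C2. It expected that C3 would be the readier partner for C2 with just a hydrogen and the ester group on it. The forecaster judged that this burden would outweigh the electronic push. The forecaster expected that the methyl-bearing carbon at oxygen path would have the lower barrier, and it guessed a definite size for the gap.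

Barriers are counted from the separated molecules; unless something else is named they are given in electronic energy, in the gas phase, at ωB97M-V/def2-TZVP//B3LYP-D3(BJ)/def2-SVP. The blind forecast that the methyl-bearing carbon at oxygen path would have the lower barrier holds: the barrier in electronic energy above the separated molecules at ωB97M-V/def2-TZVP//B3LYP-D3(BJ)/def2-SVP in the gas phase on the methyl-bearing carbon at carbon path, 17.5 kcal/mol, is higher than that on the methyl-bearing carbon at oxygen path, 15.1 kcal/mol. On the size of the separation between the paths, the blind forecast of 2.0 kcal/mol for the gap by which the methyl-bearing carbon at oxygen path would lie below the other, both barriers taken in electronic energy above the separated molecules at ωB97M-V/def2-TZVP//B3LYP-D3(BJ)/def2-SVP in the gas phase, came out 0.4 kcal/mol too small, which counts as a hit.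

In the calculation, the methyl-bearing carbon at oxygen path is favoured over the methyl-bearing carbon at carbon path, of the paths computed, and the barrier in electronic energy above the separated molecules at ωB97M-V/def2-TZVP//B3LYP-D3(BJ)/def2-SVP in the gas phase of the methyl-bearing carbon at oxygen path lies 2.4 kcal/mol below that of the methyl-bearing carbon at carbon path.

Now for what the two transition states look like. Each holds the reacting atoms in a ring of five atoms: C2, N1, O8, C3 and C9. Bond orders are Wiberg bond orders in the IAO basis and charges are IAO charges, at B3LYP-D3(BJ)/def2-SVP. The transition state is early in both paths, and the two paths are about the same in the mean share of their change in bond order that the two forming bonds have made, the charge on C2, the charge on O8 and the synchronicity, all at the transition state.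

What remains to compare are the two alkene carbons, which trade partners across the fork. The optimised structures have 0.00 e on C3 at the transition state of the methyl-bearing carbon at oxygen path, beside 0.07 e on C9. On the other side of the fork stand -0.02 e on C9 at the transition state of the methyl-bearing carbon at carbon path and 0.07 e on C3.

Then come the two ring products, where the reaction energy in electronic energy between the separate, relaxed molecules of the two sides at ωB97M-V/def2-TZVP//B3LYP-D3(BJ)/def2-SVP in the gas phase on the methyl-bearing carbon at carbon path, -52.4 kcal/mol, and that on the methyl-bearing carbon at oxygen path, -52.9 kcal/mol, are about the same.

One last comparison, for the same two transition states: the barrier in electronic energy above the separated molecules at B3LYP-D3(BJ)/def2-SVP in the gas phase on the methyl-bearing carbon at oxygen path, 9.9 kcal/mol, is lower than that on the methyl-bearing carbon at carbon path, 12.5 kcal/mol.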